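`C=C/[CH:3]=[N+:2](/C)[O-:1].c1ccc(C[C:6]#[CH:9])nc1`

In the nitrone, C3 carries a vinyl group and one hydrogen and is double-bonded to N2. N2 carries a methyl group and the positive formal charge, and O1, with the negative formal charge, is bonded to N2. In the alkyne, C9 is the terminal carbon and bears a hydrogen. C6 bears a methylene group, which leads to a pyridine ring at the ring carbon next to the ring nitrogen. The reaction as drawn is `C=C/[CH:3]=[N+:2](/C)[O-:1].c1ccc(C[C:6]#[CH:9])nc1>>C=C[C@@H:3]1[N:2](C)[O:1][CH:9]=[C:6]1Cc1ccccn1`.

As drawn, from left to right, this step is a 1,3-dipolar cycloaddition of a nitrone to an alkyne.

Two bonds form, C3-C6 and O1-C9, while C3-N2 drops to a single bond and C6-C9 drops to a double bond. The product ring holds five atoms: O1, N2, C3, C6 and C9. How high is the barrier to this step? And what becomes of that number when the kind of energy or the level of theory is exchanged?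

What follows is electronic energy at ωB97M-V/def2-TZVP on geometries from B3LYP-D3(BJ)/def2-SVP in the gas phase, with each barrier counted from the separated molecules, wherever nothing else is named. The bare electronic energy gives a barrier that comes to 13.9 kcal/mol above the separated molecules, in electronic energy at ωB97M-V/def2-TZVP//B3LYP-D3(BJ)/def2-SVP in the gas phase. With zero-point energy included, the saddle point has a barrier that comes to 15.3 kcal/mol above the separated molecules, in electronic energy with zero-point energy at ωB97M-V/def2-TZVP//B3LYP-D3(BJ)/def2-SVP in the gas phase. The enthalpy of activation is the difference in enthalpy between the saddle point and the separated molecules, with thermal terms included beside the zero-point energy. The calculation here yields a barrier that comes to 14.7 kcal/mol above the separated molecules, in enthalpy at ωB97M-V/def2-TZVP//B3LYP-D3(BJ)/def2-SVP in the gas phase. Free energy brings a further kind, and the harmonic treatment yields a barrier that comes to 28.3 kcal/mol above the separated molecules, in free energy (harmonic, 1 atm) at ωB97M-V/def2-TZVP//B3LYP-D3(BJ)/def2-SVP in the gas phase. The treatment of the low modes brings a barrier that comes to 29.3 kcal/mol above the separated molecules, in free energy (low modes after Grimme, 1 atm) at ωB97M-V/def2-TZVP//B3LYP-D3(BJ)/def2-SVP in the gas phase. A change of standard state brings a barrier that comes to 26.4 kcal/mol above the separated molecules, in free energy (harmonic, 1 M) at ωB97M-V/def2-TZVP//B3LYP-D3(BJ)/def2-SVP in the gas phase. With the low modes treated and that same standard state, the saddle point has a barrier that comes to 27.4 kcal/mol above the separated molecules, in free energy (low modes after Grimme, 1 M) at ωB97M-V/def2-TZVP//B3LYP-D3(BJ)/def2-SVP in the gas phase.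

The geometries now stay and the level varies: on the geometries optimised at B3LYP-D3(BJ)/def2-SVP, the saddle point's and those of the minima on both sides, the barrier in electronic energy above the separated molecules in the gas phase comes to 9.2 kcal/mol at B3LYP-D3(BJ)/def2-SVP, 13.9 kcal/mol at M06-2X/6-311+G(d,p), 10.7 kcal/mol at M06-2X/6-31G(d), 15.9 kcal/mol at M06-2X/def2-TZVP and 13.9 kcal/mol at ωB97M-V/def2-TZVP. Each level can also be set beside the one used for the geometries. Set against B3LYP-D3(BJ)/def2-SVP, M06-2X/6-31G(d)//B3LYP-D3(BJ)/def2-SVP raises the barrier, counted from the separated molecules, by 1.5 kcal/mol; both barriers are in electronic energy in the gas phase. Set against B3LYP-D3(BJ)/def2-SVP, M06-2X/6-311+G(d,p)//B3LYP-D3(BJ)/def2-SVP raises the barrier, counted from the separated molecules, by 4.7 kcal/mol; both barriers are in electronic energy in the gas phase. Set against B3LYP-D3(BJ)/def2-SVP, M06-2X/def2-TZVP//B3LYP-D3(BJ)/def2-SVP raises the barrier, counted from the separated molecules, by 6.7 kcal/mol; both barriers are in electronic energy in the gas phase.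

Last come the continuum media. At B3LYP-D3(BJ)/def2-SVP, in electronic energy, a conductor-like polarizable continuum model of toluene in place of the gas phase raises the barrier, counted from the separated molecules, by 2.5 kcal/mol. At B3LYP-D3(BJ)/def2-SVP, in electronic energy, the SMD (solvation model based on density) continuum model of toluene in place of the gas phase raises the barrier, counted from the separated molecules, by 2.5 kcal/mol. At B3LYP-D3(BJ)/def2-SVP, in electronic energy, a conductor-like polarizable continuum model of acetonitrile in place of the gas phase raises the barrier, counted from the separated molecules, by 4.5 kcal/mol. At B3LYP-D3(BJ)/def2-SVP, in electronic energy, the SMD (solvation model based on density) continuum model of acetonitrile in place of the gas phase raises the barrier, counted from the separated molecules, by 4.2 kcal/mol.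

That leaves the place where the step leads, the ring of `C=C[C@H]1C(Cc2ccccn2)=CON1C`. The step shows a -34.0 kcal/mol reaction energy between the minima at the two ends of the path, in electronic energy at B3LYP-D3(BJ)/def2-SVP in the gas phase. It also shows a -37.9 kcal/mol reaction energy between the minima at the two ends of the path, in electronic energy at ωB97M-V/def2-TZVP//B3LYP-D3(BJ)/def2-SVP in the gas phase.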